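`c1ccc([N+:9](=[CH2:4])[O-:6])cc1.NC(=O)[CH:7]=[CH2:2]`

I start at N9. That is the one position that changes here. Five groups sit on it in turn: phenyl, cyclopropyl, allyl, (methoxycarbonyl)methyl and ethyl. I write the five molecules down in that order: `C=[N+]([O-])c1ccccc1`, `C=[N+]([O-])C1CC1`, `C=CC[N+](=C)[O-]`, `C=[N+]([O-])CC(=O)OC`, `C=[N+]([O-])CC`. All five meet one partner, `C=CC(N)=O`. I take the phenyl member as my working drawing: `c1ccc([N+:9](=[CH2:4])[O-:6])cc1.NC(=O)[CH:7]=[CH2:2]>>NC(=O)[C@@H:7]1[CH2:4][N:9](c2ccccc2)[O:6][CH2:2]1`.

What has to happen? I read it off the labels. C4 is the methylene end of the carbon-nitrogen double bond. O6 is the oxygen on N9, and it carries the negative charge as drawn. N9 carries the positive charge. C7 and C2 are the two carbons of the partner's double bond, and C7 bears the amide group.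

Two new bonds must form: C4-C7 and O6-C2. C4-N9 drops to a single bond. C7-C2 drops to a single bond. N9-O6 is drawn single on both sides, and I leave it at that. Now I walk round the new ring: C4, C7, C2, O6, N9, and back to C4. The reacting atoms form a ring of five atoms at the transition state, in every member. The drawn product is `NC(=O)[C@H:7]1[CH2:2][O:6][N:9](c2ccccc2)[CH2:4]1`. Its formal charges are gone. C7 now sits between C4 and C2 and still holds the amide group.

Next, the difference between the members. N9 is bonded to both C4 and O6. These are the two atoms of this molecule that take up a new bond. So the varied group sits on a ring atom, right between the two reacting ends. Nothing drawn on C4, O6, C2 or C7 changes from member to member.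

How do I sort the five? I sort them by the atom that touches N9. In the phenyl member that atom is a carbon of a six-membered ring. In the cyclopropyl member it is a carbon of a three-membered ring. In the allyl, (methoxycarbonyl)methyl and ethyl members it is a methylene carbon. Past that methylene, the allyl member has a carbon-carbon double bond, the (methoxycarbonyl)methyl member an ester group, and the ethyl member a methyl group. I count carbons too. The cyclopropyl and allyl groups have three each, one closed into a ring and one an open chain. The (methoxycarbonyl)methyl group also has three carbons, along with two oxygens. That gives me two sets as drawn: two members with a ring carbon on N9, three with a methylene carbon there.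

How high is the barrier in each set? I need energies now. What follows is electronic energy at ωB97M-V/def2-TZVP on geometries from B3LYP-D3(BJ)/def2-SVP in the gas phase wherever nothing else is named, with each barrier counted from the separated molecules.

I begin with the ring carbons. The highest barrier in electronic energy above the separated molecules at ωB97M-V/def2-TZVP//B3LYP-D3(BJ)/def2-SVP in the gas phase in the series is 8.5 kcal/mol, for the cyclopropyl member. Beside it stands the other ring carbon, with a barrier of 5.2 kcal/mol in electronic energy above the separated molecules at ωB97M-V/def2-TZVP//B3LYP-D3(BJ)/def2-SVP in the gas phase for the phenyl member.

Now the methylene carbons. The barrier in electronic energy above the separated molecules at ωB97M-V/def2-TZVP//B3LYP-D3(BJ)/def2-SVP in the gas phase for the allyl member, 4.5 kcal/mol, and that for the (methoxycarbonyl)methyl member, 4.0 kcal/mol, are about the same. The third of this set comes in with a barrier of 6.1 kcal/mol in electronic energy above the separated molecules at ωB97M-V/def2-TZVP//B3LYP-D3(BJ)/def2-SVP in the gas phase for the ethyl member.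

I note the spread over all five: a range of 4.5 kcal/mol between the lowest and the highest value of the barrier in electronic energy above the separated molecules at ωB97M-V/def2-TZVP//B3LYP-D3(BJ)/def2-SVP in the gas phase in the series. Next to that spread I put a range of 5.6 kcal/mol between the lowest and the highest value of the barrier in electronic energy above the separated molecules at B3LYP-D3(BJ)/def2-SVP in the gas phase in the series.

I move on, one quantity at a time. Every member closes the same kind of ring, with two new bonds. Now the reaction energies. In rising order of the reaction energy in electronic energy between the separate, relaxed molecules of the two sides at ωB97M-V/def2-TZVP//B3LYP-D3(BJ)/def2-SVP in the gas phase: the phenyl member, -38.8 kcal/mol; the (methoxycarbonyl)methyl member, -37.2 kcal/mol; the cyclopropyl member, -35.9 kcal/mol, and the allyl member, -35.8 kcal/mol, about the same; the ethyl member, -34.6 kcal/mol. Does the reaction energy go along with the barrier here? Among the five members, in four of the six pairs that differ in both, the lower barrier in electronic energy above the separated molecules at ωB97M-V/def2-TZVP//B3LYP-D3(BJ)/def2-SVP in the gas phase goes with the lower reaction energy between the separate, relaxed molecules of the two sides, in the other two with the higher: the two do not go one way together; in one further pair the barrier differs though the reaction energy does not. I turn to the geometry of the saddle point.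

Two distances are open. How long is C4-C7 in each optimised structure? In rising order of the length of C4-C7 at the transition state: the cyclopropyl member, 2.17 Å; the ethyl member, 2.22 Å, and the allyl member, 2.23 Å, and the (methoxycarbonyl)methyl member, 2.24 Å, and the phenyl member, 2.25 Å, about the same. And how long is O6-C2? In rising order of the length of O6-C2 at the transition state: the ethyl member, 1.95 Å, and the allyl member, 1.96 Å, and the cyclopropyl member, 1.97 Å, and the (methoxycarbonyl)methyl member, 1.98 Å, about the same; the phenyl member, 2.02 Å.

Lengths are one measure. Bond orders are another, and I bring them in here. Bond orders are Wiberg bond orders in the IAO basis, at B3LYP-D3(BJ)/def2-SVP.

How far have the two new bonds come, as a mean over both? I keep my two sets apart and take the ring carbons on N9 to begin with. On average the two forming bonds stand at 36% of their change in bond order at the transition state of the phenyl member, and on average the two forming bonds stand at 42% of their change in bond order at the transition state of the cyclopropyl member. Then the methylene carbons on N9. On average the two forming bonds stand at 40% of their change in bond order at the transition state of the allyl member, and on average the two forming bonds stand at 41% of their change in bond order at the transition state of the ethyl member. One member of that set remains, the one with the ester group: on average the two forming bonds stand at 39% of their change in bond order at the transition state of the (methoxycarbonyl)methyl member.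

Where does each saddle point stand on the way from the separated molecules to the ring? I go through the sets again. For the ring carbons, the transition state of the phenyl member is early, and the transition state of the cyclopropyl member is central. For the methylene carbons, the transition state of the allyl member is central, the transition state of the (methoxycarbonyl)methyl member is early, and the transition state of the ethyl member is central.

One question is left. How evenly do the two new bonds grow? I take one number per member for this, the synchronicity. The two members with a ring carbon on N9 have a synchronicity of 0.91 at the transition state of the phenyl member and a synchronicity of 0.92 at the transition state of the cyclopropyl member. Two of the methylene set have a synchronicity of 0.89 at the transition state of the allyl member and a synchronicity of 0.89 at the transition state of the (methoxycarbonyl)methyl member. The remaining member of that set has a synchronicity of 0.88 at the transition state of the ethyl member.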